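Look first at what sits on the reacting atoms. In `C[C:8]([CH:5]=[CH2:3])=[CH2:4]` a methyl group stands on C8, and the other three carbons of the four-carbon chain, C3, C5 and C4, carry hydrogen alone. In `O=C[CH:7]=[CH2:9]` the aldehyde group stands on C7, while C9 is a plain methylene end. What has to happen to reach `C[C:8]1=[CH:5][CH2:3][C@@H:7](C=O)[CH2:9][CH2:4]1`? Two new bonds are needed. C3-C7 forms, and C4-C9 forms. C5-C8 rises to a double bond. C3-C5 drops to a single bond, C8-C4 drops to a single bond, and C7-C9 drops to a single bond. The reacting atoms form a ring of six atoms at the transition state, which is endo, with the aldehyde group s-cis to the C7-C9 double bond.

How high would you put the climb with nothing but these drawings? The forecaster reasoned that the aldehyde group pulls electron density out of its alkene, and that the methyl group pushes density into the diene. It reasoned that such a pairing should cost less than the unsubstituted one. The forecaster thought that a gas-phase electronic energy would come out on the low side for a dienophile of this kind. For the reaction energy, the forecaster argued that two pi bonds are exchanged for two sigma bonds. It expected the product ring to cost almost nothing, and it expected only a small loss of conjugation in the two partners.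

Before any energy, you need the convention: the level is ωB97M-V/def2-TZVP//B3LYP-D3(BJ)/def2-SVP in the gas phase and the energies are given in electronic energy, unless something else is named; a barrier is counted from the separated molecules. For this saddle point the calculation gives a 16.1 kcal/mol barrier in electronic energy above the separated molecules at ωB97M-V/def2-TZVP//B3LYP-D3(BJ)/def2-SVP in the gas phase. On that height, the blind forecast of 17.5 kcal/mol for the barrier in electronic energy above the separated molecules at ωB97M-V/def2-TZVP//B3LYP-D3(BJ)/def2-SVP in the gas phase lies 1.4 kcal/mol over the calculated value and counts as a hit. The product side lies at a -45.3 kcal/mol reaction energy in electronic energy between the separate, relaxed molecules of the two sides at ωB97M-V/def2-TZVP//B3LYP-D3(BJ)/def2-SVP in the gas phase. The blind forecast of -40.0 kcal/mol for the reaction energy in electronic energy between the separate, relaxed molecules of the two sides at ωB97M-V/def2-TZVP//B3LYP-D3(BJ)/def2-SVP in the gas phase lies 5.3 kcal/mol over the calculated value.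

Is that the only number this saddle point can carry? Keep the geometries and change the level: the barrier in electronic energy above the separated molecules in the gas phase, always with the saddle point and the minima on both sides as optimised at B3LYP-D3(BJ)/def2-SVP, comes to 8.5 kcal/mol at B3LYP-D3(BJ)/def2-SVP, 15.0 kcal/mol at M06-2X/def2-TZVP, 12.4 kcal/mol at ωB97X-D/def2-SVP and 16.1 kcal/mol at ωB97M-V/def2-TZVP. Now take the shifts one at a time. Set against B3LYP-D3(BJ)/def2-SVP, ωB97X-D/def2-SVP//B3LYP-D3(BJ)/def2-SVP raises the barrier, counted from the separated molecules, by 3.9 kcal/mol, both in electronic energy in the gas phase. With the next functional, set against B3LYP-D3(BJ)/def2-SVP, M06-2X/def2-TZVP//B3LYP-D3(BJ)/def2-SVP raises the barrier, counted from the separated molecules, by 6.6 kcal/mol, both in electronic energy in the gas phase.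

What does a surrounding medium do? Start with toluene: going from the gas phase to a conductor-like polarizable continuum model of toluene at B3LYP-D3(BJ)/def2-SVP, in electronic energy, moves the barrier, counted from the separated molecules, by 0.4 kcal/mol, which counts as about the same. In the other model of it, going from the gas phase to the SMD (solvation model based on density) continuum model of toluene at B3LYP-D3(BJ)/def2-SVP, in electronic energy, moves the barrier, counted from the separated molecules, by 0.3 kcal/mol, which counts as about the same. Then acetonitrile: going from the gas phase to a conductor-like polarizable continuum model of acetonitrile at B3LYP-D3(BJ)/def2-SVP, in electronic energy, moves the barrier, counted from the separated molecules, by 0.6 kcal/mol, which counts as about the same. Going from the gas phase to the SMD (solvation model based on density) continuum model of acetonitrile at B3LYP-D3(BJ)/def2-SVP, in electronic energy, moves the barrier, counted from the separated molecules, by 0.3 kcal/mol, which counts as about the same.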